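Which bonds have to be made and broken in `COC(=O)[CH:8]=[N+:6]=[N-:7].C[C:3]([N+](=O)[O-])=[CH2:2]>>COC(=O)[C@@H:8]1[N:6]=[N:7][CH2:2][C@@:3]1(C)[N+](=O)[O-]`?

Two bonds have to be made, C8-C3 and N7-C2, and no bond has to break outright. C8-N6 drops to a single bond, and C3-C2 drops to a single bond. The step drawn here, read from left to right, is a 1,3-dipolar cycloaddition of a diazo compound to an alkene.

Look at each molecule in turn. The diazo compound is `COC(=O)[CH:8]=[N+:6]=[N-:7]`. Its carbon C8 carries one hydrogen and a methyl ester group, and a double bond joins it to N6. N6 is drawn with a formal positive charge and the end nitrogen N7 with a formal negative charge, and a double bond joins these two nitrogens as drawn. The alkene is `C[C:3]([N+](=O)[O-])=[CH2:2]`. Its carbon C3 carries a methyl group and a nitro group, and its other carbon C2 is a methylene end with two hydrogens.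

The two new bonds have a definite sense in the drawing. C8 bonds to C3, the carbon with the methyl and nitro groups, and N7 bonds to C2, the methylene end.

New in the product, `COC(=O)[C@@H:8]1[N:6]=[N:7][CH2:2][C@@:3]1(C)[N+](=O)[O-]`, is a five-membered ring of C8, N6, N7, C2 and C3. In that ring C8 bears its hydrogen and ester group, C3 bears its methyl and nitro groups, and C2 is a methylene between C3 and N7. N6 and N7 are joined by a double bond and carry no formal charge. C8 and C3 are both drawn as stereocentres with a defined configuration.

Both barriers count from the separated molecules, at B3LYP-D3(BJ)/def2-SVP in the gas phase, with geometries and harmonic frequencies of that level; in this class two molecules meet at the saddle point. Added here is the change in zero-point energy, the energy that a molecule's vibrations keep even at absolute zero. In electronic energy 12.0 kcal/mol, with zero-point energy 13.6 kcal/mol: this reaction's correction comes to +1.6 kcal/mol. Four in five of 641 counted reactions of the class show a correction from +1.2 kcal/mol to +2.0 kcal/mol, median +1.6 kcal/mol. Adding 1.6 kcal/mol to the electronic barrier of each of these reactions gave the one with zero-point energy to within 0.4 kcal/mol in at least four cases in five: the margin to keep. 12.0 kcal/mol plus 1.6 kcal/mol makes 13.6 kcal/mol; computed: 13.6 kcal/mol; the gap, 0.0 kcal/mol, lies inside the margin.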